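Student: How close can somebody come to the barrier and the transition state of this ring expansion from the drawn structures alone?

Let us begin with what the forecaster could see, and what not. It had the two structures, the list of bonds that change, the level and the medium. It had no energy, no distance and no bond order from the calculation.

The reactant is `[H]/[O+:3]=[C-:6]/[C:7]1(N)C(=O)O[CH2:5]1`. C6 carries a formal negative charge and O3 a formal positive charge. C6 hangs on C7, a ring carbon that also bears the amino group. C7 belongs to a four-membered ring that holds the ester group and the methylene carbon C5. The product is `N[C:7]1=[C:6]([OH:3])[CH2:5]OC1=O`, a five-membered ring. To get from one to the other, C5-C7 breaks and C5-C6 forms. C5 therefore moves from C7 to its neighbour C6, and the three atoms C5, C6 and C7 make up the three-membered ring of the transition state.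

Now the reasoning toward the barrier. The forecaster pictured the step as the shift of an alkyl group onto a carbene carbon. It reasoned that opening the small ring would help already at the bridged transition state, and that this should push the barrier down. It thought that the hydroxyl group on the carbene carbon would feed a lone pair into the empty orbital there, and that this should make the shift cost more. The forecaster argued that the amino group at the origin of the migration would partly make up for that, since it should steady the positive character developing as the methylene carbon leaves. The forecaster weighed these effects against each other and guessed one value for the barrier.

Then the geometry. The forecaster expected the step to release a great deal of energy. It reasoned that the transition state should therefore look like the reactant. The breaking bond was expected to be only moderately stretched, and the new contact was expected to be still long.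

Here is what the calculation gives for the geometry. On the reactant side it finds C5-C7 measuring 1.55 Å at the reactant end of the path. The saddle point shows lengths of 2.13 Å for C5-C6 and 1.84 Å for C5-C7 at the transition state. When the move is complete, the calculation has C5-C6 measuring 1.50 Å at the product end of the path. A word on definitions is due here: bond orders are Wiberg bond orders in the IAO basis and charges are IAO charges, at B3LYP-D3(BJ)/def2-SVP. With these, the calculation gives a bond order of 0.55 for C5-C7 at the transition state and a bond order of 0.29 for C5-C6. As a single figure for both bonds, on average the two forming and breaking bonds stand at 34% of their change in bond order. On the course of the path, the path runs in two stages through a single transition state, with no minimum between them.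

For the energies a convention is needed: the level is ωB97M-V/def2-TZVP//B3LYP-D3(BJ)/def2-SVP in the gas phase and the energies are given in electronic energy, unless something else is named; a barrier is counted from the minimum at the reactant end of the path. The calculation gives a barrier of 11.7 kcal/mol in electronic energy above the minimum at the reactant end of the path at ωB97M-V/def2-TZVP//B3LYP-D3(BJ)/def2-SVP in the gas phase. For the whole step it gives a reaction energy of -65.0 kcal/mol in electronic energy between the minima at the two ends of the path at ωB97M-V/def2-TZVP//B3LYP-D3(BJ)/def2-SVP in the gas phase.

Now the verdicts, guess by guess. On the climb: the blind forecast of 12.0 kcal/mol for the barrier in electronic energy above the minimum at the reactant end of the path at ωB97M-V/def2-TZVP//B3LYP-D3(BJ)/def2-SVP in the gas phase came out 0.3 kcal/mol too high, which counts as a hit. On the new bond: the blind forecast of 2.05 Å for C5-C6 at the transition state came out 0.08 Å too short, which counts as a hit. On the bond that opens: the forecast of 1.75 Å for C5-C7 came out 0.09 Å too short, which counts as a hit. On the place of the saddle point along the path: the blind forecast that the transition state would be early holds: the saddle point is early.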